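`O=C1CC[N+:4](=[CH2:8])[N-:1]1.C/[CH:7]=[CH:6]/C>>C[C@H:7]1[CH2:8][N:4]2CCC(=O)[N:1]2[C@@H:6]1C`

`O=C1CC[N+:4](=[CH2:8])[N-:1]1.C/[CH:6]=[CH:7]/C=O>>C[C@H:6]1[N:1]2C(=O)CC[N:4]2[CH2:8][C@@H:7]1C=O`

The two reactions drawn here belong to one class: read from left to right, each is a 1,3-dipolar cycloaddition of an azomethine imine to an alkene.

Common to the methyl member and the formyl member is the azomethine imine. Its five-membered ring holds N1, N4, two methylene carbons and a carbonyl carbon bonded to N1. N1 bears the negative charge, and N4 bears the positive charge and the exocyclic methylene carbon C8. The partner in each member is an open-chain alkene with the double bond C7-C6 and a methyl group on C6. In both members two bonds form in the same step, C8-C7 and N1-C6, while C8-N4 drops to a single bond and C7-C6 drops to a single bond; no pair of atoms comes apart. The one group that is changed stands on C7: a methyl group in the methyl member, a formyl group in the formyl member. C7 is a reacting atom, one end of the new C8-C7 bond, so the group sits directly on an atom that gains a bond. Each product has two fused five-membered rings: the new ring of N1, N4, C8, C7 and C6 shares the bond between the two nitrogens with the original ring, which keeps its carbonyl group. Both nitrogens are neutral there, and C6 and C7 are stereocentres that still carry their groups.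

No structure is optimised anew for the other kind of energy: geometries and harmonic frequencies are those of B3LYP-D3(BJ)/def2-SVP; the numbers compared are barriers at B3LYP-D3(BJ)/def2-SVP in the gas phase; a gap is called only where it is larger than 1.0 kcal/mol; a barrier means, for both members, the height above the separated molecules; for the free energies every molecule counts as an ideal gas at 1 atm and 298.15 K; the free energy, unlike the electronic energy, counts that two separate molecules give up free motion to reach one saddle point. Where a member can go endo or exo, its exo transition state is the one taken; the endo paths are not compared here.

In electronic energy, the methyl member has a barrier of 6.9 kcal/mol and the formyl member one of 3.4 kcal/mol; between the two lies a gap of 3.5 kcal/mol, the formyl member being the lower.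

The barriers in free energy are 22.2 kcal/mol for the methyl member and 19.1 kcal/mol for the formyl member, a gap of 3.1 kcal/mol with the formyl member as the lower.

From electronic energy to free energy the methyl member's barrier moves by +15.3 kcal/mol and the formyl member's by +15.7 kcal/mol: the gap (the formyl member's barrier less the methyl member's) goes from -3.5 kcal/mol to -3.1 kcal/mol and so moves by 0.4 kcal/mol.

With 105 pairs of 134 reactions of this class counted, the sizes of the moves have these medians: 15.2 kcal/mol for a barrier, 0.5 kcal/mol for a gap; for eight of ten gaps the move is 1.0 kcal/mol or less; of the 79 pairs with a called gap in electronic energy the order is the same in free energy for 72, the other way round for none and too close to call for 7; the class's count takes in this pair too.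

As for a further pair of this class, the gap in electronic energy stands for the gap in free energy, give or take 1.0 kcal/mol in eight cases of ten; a single barrier is another matter: its median move, 15.2 kcal/mol, is at least twice the gap's, 0.5 kcal/mol; these numbers leave aside how near the harmonic treatment comes to the truth.

The gap of this pair moves by 0.4 kcal/mol, which lies within the 1.0 kcal/mol that covers eight cases of ten; and the order stands: the lower barrier is the formyl member's in electronic energy and in free energy.

How often such an estimate holds was counted on some computed cases of the class; for further cases it may hold less often.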